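The forecaster had the drawing to reason from. It saw this step: `Fc1ccc([N:6]=[N+:7]=[N-:9])cc1.C/[CH:3]=[CH:8]/OC(F)(F)F>>C[C@H:3]1[N:9]=[N:7][N:6](c2ccc(F)cc2)[C@@H:8]1OC(F)(F)F`. It was told which bonds change. It saw the level and the medium too. It saw no energy, no length and no bond order from the calculation. I start where it started, with the structures.

As drawn, from left to right, this step is a 1,3-dipolar cycloaddition of an azide to an alkene. Partner A is `[N-:9]=[N+:7]=[N:6]c1ccc(F)cc1`, which bears N6, N7 and N9, and partner B is `C/[CH:3]=[CH:8]/OC(F)(F)F`, which bears C3 and C8.

I read the drawing atom by atom. The azide is a chain of three nitrogens: N6, N7, N9. N6 carries the fluorophenyl ring. N7 bears the positive formal charge and N9 the negative one. C3 and C8 share the double bond. C3 carries the methyl group. C8 carries the trifluoromethoxy group through its oxygen. N6-C8 forms. N9-C3 forms. N6-N7 drops to a single bond, and C8-C3 drops to a single bond. The product ring holds five atoms: N6, N7, N9, C3 and C8. That much is certain from the drawing alone.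

Now I follow the forecaster. The forecaster reasoned that the oxygen on C8 would push electron density onto C3. It argued that the trifluoromethoxy group would weaken that donation. It concluded that the alkene would be a moderate nucleophile. The forecaster expected that to show in the barrier above the complex of the two partners. It reasoned that N9-C3 would grow from the nucleophilic end of the alkene toward the electrophilic end of the azide. That bond should be the shorter of the two at the transition state. The forecaster pictured N6-C8 as the longer one. With both distances beyond a full bond length, the transition state should be early.

I leave those expectations there and go to the calculation. I want the saddle point itself. The optimised structure has a single imaginary frequency of 379i cm-1. Along the path the bonds change in one stage.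

I take the lengths one at a time. The saddle point holds N9-C3 at 2.09 Å at the transition state. The forecast of 2.15 Å for N9-C3 proved 0.06 Å too long, which counts as a hit. Its partner bond stands at N6-C8 at 2.17 Å. The forecast of 2.40 Å for N6-C8 proved 0.23 Å too long. For scale I go to the closed ring, with N6-C8 at 1.43 Å at the product end of the path and N9-C3 at 1.48 Å. Then the motion across the saddle point. Of the stretching of the two forming bonds in the imaginary mode, N9-C3 makes up 66%.

Lengths are done, so I move to bonding. One convention comes before that: the charges are IAO charges and the bond orders are of Wiberg's kind, in the IAO basis, at B3LYP-D3(BJ)/def2-SVP. At the saddle point I read N6-C8 with a bond order of 0.30 at the transition state and N9-C3 with a bond order of 0.38. Inside the azide and the alkene I read N6-N7 with a bond order of 1.39, N9-N7 with a bond order of 2.06 and C8-C3 with a bond order of 1.48. I turn those into progress, one new bond at a time. N6-C8 has made 30% of its change in bond order. N9-C3 has made 39% of its change in bond order.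

Now the place of the transition state on the path. On average the two forming bonds stand at 34% of their change in bond order. The blind forecast that the transition state would be early holds: the transition state is early.

Next I check the two azide ends that bond. I set N6 with a charge of -0.25 e at the reactant end of the path beside N6 with a charge of -0.19 e at the transition state. Then I set N9 with a charge of -0.17 e at the reactant end of the path beside N9 with a charge of -0.16 e at the transition state.

That leaves the energies. Energies are given in electronic energy at ωB97M-V/def2-TZVP//B3LYP-D3(BJ)/def2-SVP in the gas phase and a barrier is counted from the complex of the two partners, unless something else is named. The orbitals of the partners come before any barrier. Partner A has the HOMO of partner A at -6.4 eV at B3LYP-D3(BJ)/def2-SVP and the LUMO of partner A at -1.2 eV at B3LYP-D3(BJ)/def2-SVP. Partner B has the HOMO of partner B at -7.0 eV at B3LYP-D3(BJ)/def2-SVP and the LUMO of partner B at 0.2 eV at B3LYP-D3(BJ)/def2-SVP. Two pairings are possible. The gap from the HOMO of partner A to the LUMO of partner B at B3LYP-D3(BJ)/def2-SVP, 6.5 eV, is larger than the gap from the HOMO of partner B to the LUMO of partner A at B3LYP-D3(BJ)/def2-SVP, 5.8 eV.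

Each partner pays to reach its shape at the saddle point. The electronic distortion energy of partner A at B3LYP-D3(BJ)/def2-SVP in the gas phase, 23.7 kcal/mol, is larger than that of partner B, 9.8 kcal/mol. The other side of that account is an electronic interaction energy of -18.2 kcal/mol between the two distorted partners at the transition state at B3LYP-D3(BJ)/def2-SVP in the gas phase.

I fix the end of the path before the climb. The step as a whole has a -28.0 kcal/mol reaction energy at ωB97M-V/def2-TZVP//B3LYP-D3(BJ)/def2-SVP in the gas phase, in electronic energy, between the minima at the two ends of the path. Counted from the free partners, the calculation has a barrier of 15.2 kcal/mol at B3LYP-D3(BJ)/def2-SVP in the gas phase, in electronic energy, above the separated molecules. One figure remains, the climb from the complex, with a barrier of 26.4 kcal/mol at ωB97M-V/def2-TZVP//B3LYP-D3(BJ)/def2-SVP in the gas phase, in electronic energy, above the complex of the two partners. The blind forecast of 18.0 kcal/mol for the barrier in electronic energy above the complex of the two partners at ωB97M-V/def2-TZVP//B3LYP-D3(BJ)/def2-SVP in the gas phase proved 8.4 kcal/mol too low.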